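Two neighbouring carbons carry the groups of interest in the reactant `N#C[C@H:9]([F:5])[CH2:7][SiH3:3]`: C9 bears fluorine, a cyano group and one hydrogen and is a stereocentre as drawn, while C7, a methylene carbon, bears the silyl group. The step as drawn is `N#C[C@H:9]([F:5])[CH2:7][SiH3:3]>>N#C[CH:9]=[CH2:7].[F:5][SiH3:3]`. The step drawn here, read from left to right, is a four-centre beta-elimination of a 2-substituted ethylsilane. F5 and Si3 stand on adjacent carbons and share no bond in the reactant. Two bonds break, C9-F5 and Si3-C7, and one forms, Si3-F5. C7-C9 rises to a double bond. The products are two separate molecules: acrylonitrile, `[CH2:7]=[CH:9]C#N`, in which C9 bears the cyano group and one hydrogen and C7 bears two hydrogens, and fluorosilane, `[F:5][SiH3:3]`, in which Si3 bears F5 and three hydrogens. On geometries from B3LYP-D3(BJ)/def2-SVP throughout: electronic energies in the gas phase, with barriers from the reactant at its lowest located minimum. This step's barrier is 36.1 kcal/mol at B3LYP-D3(BJ)/def2-SVP and 33.1 kcal/mol at B3LYP-D3(BJ)/def2-TZVP: it moves by -3.0 kcal/mol. Over 114 steps of the class, computed alike, that change has a median of -2.5 kcal/mol; its middle eight tenths run from -4.6 kcal/mol to -1.9 kcal/mol: this step lies inside that span. For a next step of this class computed alike: add the class's median to the barrier at B3LYP-D3(BJ)/def2-SVP and allow for 2.1 kcal/mol: in eight of ten or more of these steps the sum lay that near the barrier at B3LYP-D3(BJ)/def2-TZVP. Taken as it is, this step's barrier at B3LYP-D3(BJ)/def2-SVP misses the one at B3LYP-D3(BJ)/def2-TZVP by 3.0 kcal/mol; adding the median gives 33.6 kcal/mol and leaves 0.5 kcal/mol: within the allowance. None of the 114 steps counted is this step.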